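Question: for the step `CC(C)[C@@H]1[C@@H](C)[C@:3]2(C)[N:5]=[N:7][C@H:9]1[N:2]=[N:4]2>>CC(C)[C@@H]1[C@@H](C)[C:3](C)=[N:5][N:7]=[CH:9]1.[N:2]#[N:4]`, follow the path from the reactant end to the product end, and state where the transition state lies and how high the barrier is.

Two bonds have to break, C3-N4 and N2-C9, and no bond between new partners has to be made. In the reactant `CC(C)[C@H]1[C@H:9]2[N:7]=[N:5][C@:3](C)([N:4]=[N:2]2)[C@@H]1C`, C3 and C9 are the bridgeheads: three bridges join them, one through N4 and N2, one through N5 and N7, and one through two ring carbons. C3 bears a methyl group and C9 a hydrogen; the ring carbon next to C3 bears a methyl group too, and the one next to C9 an isopropyl group. Once C3-N4 and N2-C9 are lost, N2 and N4 leave as `[N:2]#[N:4]`, and the rest remains as the ring `C[C:3]1=[N:5][N:7]=[CH:9][C@H](C(C)C)[C@H]1C`. C3, N5, N7 and C9 stay in that ring, alongside the two ring carbons of the third bridge. C3-N5 rises to a double bond, C9-N7 rises to a double bond, and N7-N5 drops to a single bond. N4-N2 is drawn double in the reactant and triple in the dinitrogen.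

As drawn, from left to right, this step is a retro-Diels-Alder loss of dinitrogen from the bicyclic adduct of an azine and an alkene.

For the numbers, unless something else is named, an energy here is an electronic energy at B3LYP-D3(BJ)/def2-SVP in the gas phase, and a barrier is counted from the minimum at the reactant end of the path. Also, the charges are IAO charges and the bond orders are of Wiberg's kind, in the IAO basis.

The atoms to watch on the way are C3 and N4, then N2 and C9. 25% into the stretch of the path in which the bonds change, the electronic energy at B3LYP-D3(BJ)/def2-SVP in the gas phase stands at 8.9 kcal/mol above the minimum at the reactant end of the path; C3-N4 is 1.80 Å long (bond order 0.60), N2-C9 is 1.75 Å long (0.64).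

Where does the transition state lie? The transition state comes at 29% of the stretch of the path in which the bonds change.

How far have the two breaking bonds changed there? The two breaking bonds have made 42% of their change in bond order at the transition state, on average: by that measure (under 40% early, over 60% late) it is central; where it lies on the way, in per cent of the stretch, is another measure. C3-N4 and N2-C9 are about equally far along at the transition state.

How high is the barrier? The calculation finds a barrier in electronic energy above the minimum at the reactant end of the path at B3LYP-D3(BJ)/def2-SVP in the gas phase that comes to 9.3 kcal/mol. Beside it stands a barrier in electronic energy above the minimum at the reactant end of the path at ωB97M-V/def2-TZVP//B3LYP-D3(BJ)/def2-SVP in the gas phase that comes to 12.0 kcal/mol.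

The path has a single stage.

The bonds to read are then again C3-N4 and N2-C9. 99% into the stretch of the path in which the bonds change, the electronic energy at B3LYP-D3(BJ)/def2-SVP in the gas phase stands at 18.9 kcal/mol below the minimum at the reactant end of the path; C3-N4 is 2.49 Å long (bond order 0.05), N2-C9 is 2.47 Å long (0.05).

The point at 99% of that stretch is not the path's end: its energy stands 15.9 kcal/mol above the minimum at the product end of the path. The calculation gives a reaction energy of -34.8 kcal/mol in electronic energy between the minima at the two ends of the path at B3LYP-D3(BJ)/def2-SVP in the gas phase.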